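The methoxy member is drawn as `FC(F)(F)c1ccc([N:1]=[N+:9]=[N-:4])cc1.CO[CH:8]=[CH2:7]>>CO[C@H:8]1[N:4]=[N:9][N:1](c2ccc(C(F)(F)F)cc2)[CH2:7]1`, and the cyclopropyl member is drawn as `FC(F)(F)c1ccc([N:1]=[N+:9]=[N-:4])cc1.C1CC1[CH:8]=[CH2:7]>>FC(F)(F)c1ccc([N:1]2[N:9]=[N:4][C@@H:8](C3CC3)[CH2:7]2)cc1`.

Taken from left to right as drawn, the one reaction is a 1,3-dipolar cycloaddition of an azide to an alkene and so is the other.

The azide is the same in both reactions: on each left-hand side a chain of three nitrogen atoms, N1, N9 and N4, is attached through N1 to a benzene ring that carries a trifluoromethyl group para to it. As drawn, N9 bears a formal positive charge and N4 a formal negative one. Beside the azide stands an alkene, a separate molecule whose double bond joins the methylene carbon C7 to C8. Each right-hand side is a single neutral molecule with a five-membered ring of N1, N9, N4, C8 and C7. Two bonds form in each reaction, N1-C7 and N4-C8, and they join the two molecules of the left-hand side at both ends of the nitrogen chain. C7-C8 drops to a single bond, and N1-N9 drops to a single bond; no pair of atoms bonded on the left-hand side is parted on the right-hand side. The two formal charges are gone. The one group that is changed stands on C8. In the methoxy member it is a methoxy group, bound through its oxygen; in the cyclopropyl member it is a cyclopropyl ring, bound through one of its three carbons. On both sides of each reaction that group sits directly on C8, an atom whose bonds change, next to C7 and, on the right-hand side, next to N4 as well.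

Lower means more negative or less positive, and a lower member is named only where the two differ by more than 1.0 kcal/mol; the same structures, those optimised at B3LYP-D3(BJ)/def2-SVP, are used at both levels; only the level changes; the reaction energies stay electronic and in the gas phase; one definition serves both members: right-hand side less left-hand side, taken between the separate, relaxed molecules of the two sides.

The methoxy member has a reaction energy of -26.6 kcal/mol at M06-2X/def2-TZVP, the cyclopropyl member one of -28.4 kcal/mol: a difference of 1.8 kcal/mol, and the cyclopropyl member lies lower.

The methoxy member's reaction energy at ωB97M-V/def2-TZVP amounts to -29.8 kcal/mol, the cyclopropyl member's to -31.4 kcal/mol: the cyclopropyl member is lower in reaction energy by 1.6 kcal/mol.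

Subtracting the methoxy member's reaction energy from the cyclopropyl member's gives the energy of a formal exchange: the cyclopropyl member's reaction forwards, the methoxy member's backwards.

The methoxy member's reaction energy shifts by -3.2 kcal/mol between M06-2X/def2-TZVP and ωB97M-V/def2-TZVP; the cyclopropyl member's shifts by -3.0 kcal/mol; the difference between the two changes by 0.2 kcal/mol, from -1.8 kcal/mol to -1.6 kcal/mol.

From 505 reactions of this class 490 pairs were formed and counted: the median shift of a reaction energy is 3.4 kcal/mol in size, the median change of a difference 0.2 kcal/mol; eight in ten differences change by 0.4 kcal/mol or less; 333 pairs can be ranked at M06-2X/def2-TZVP, and at ωB97M-V/def2-TZVP the ranking is unchanged in 317, reversed in none and lost, as too close, in 16; that count includes this pair.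

Given a further pair from this class, take the difference at ωB97M-V/def2-TZVP to be its value at M06-2X/def2-TZVP: within 0.4 kcal/mol of that value eight times out of ten; the lower member stays the lower in 317 of 333 pairs that can be ranked; one reaction energy alone shifts by 3.4 kcal/mol in the median, at least double the 0.2 kcal/mol of a difference; whether either level is right in itself, these counts do not say.

The rule, applied to this pair, misses by 0.2 kcal/mol, within the 0.4 kcal/mol allowed; and the cyclopropyl member keeps the lower reaction energy from M06-2X/def2-TZVP to ωB97M-V/def2-TZVP.

How often such an estimate holds was counted on some computed cases of the class; for further cases it may hold less often.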